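In `COC[C:9](=[O:5])[CH:2]=[C:8]=[O:10]` the carbonyl carbon C9 carries the acyl oxygen O5 and a methoxymethyl group. C9 is joined through C2, which holds one hydrogen, to the ketene carbon C8, and C8 bears O10. In `C[C:3]#[CH:6]` the triple bond joins C3, which carries a methyl group, to the terminal carbon C6, which carries a hydrogen. The chain from O5 through C9 and C2 to C8 has an open end at each terminus, and the two carbons of the triple bond can bridge these ends.

Two bonds form on each path, one to O5 and one to C8, and the fork lies in which alkyne carbon goes to which terminus. The path named substituted carbon at acyl oxygen is drawn as `COC[C:9](=[O:5])[CH:2]=[C:8]=[O:10].C[C:3]#[CH:6]>>COC[c:9]1[o:5][c:3](C)[cH:6][c:8](=[O:10])[cH:2]1`: O5-C3 and C8-C6 form. The path named substituted carbon at ketene carbon is drawn as `COC[C:9](=[O:5])[CH:2]=[C:8]=[O:10].C[C:3]#[CH:6]>>COC[c:9]1[o:5][cH:6][c:3](C)[c:8](=[O:10])[cH:2]1`: O5-C6 and C8-C3 form. The products are `COCc1cc(=O)cc(C)o1` and `COCc1cc(=O)c(C)co1`, each a six-membered ring that contains one oxygen.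

From the structures one would expect a polar hetero Diels-Alder reaction. C8 should act as the electrophilic terminus of the four-atom chain, and O5 should act as the nucleophilic one. The forecaster reasoned that the bond to C8 would form ahead of the bond to O5. The forecaster thought that the methyl group would push electron density toward C6 and make that terminal carbon the more nucleophilic one. It reasoned that C3 would be better able to carry positive character. The matched pairing would join C6 to C8 and then close O5 onto C3. The forecaster argued that the other path would be mismatched because it would place the developing positive charge on C6. The forecaster expected that the substituted carbon at acyl oxygen path would have the lower barrier, and it judged that the gap would be clear.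

What follows is electronic energy at ωB97M-V/def2-TZVP on geometries from B3LYP-D3(BJ)/def2-SVP in the gas phase wherever nothing else is named, with each barrier counted from the separated molecules. On the two barriers: the blind forecast that the substituted carbon at acyl oxygen path would have the lower barrier holds: the barrier in electronic energy above the separated molecules at ωB97M-V/def2-TZVP//B3LYP-D3(BJ)/def2-SVP in the gas phase on the substituted carbon at ketene carbon path, 26.5 kcal/mol, is higher than that on the substituted carbon at acyl oxygen path, 21.3 kcal/mol. The blind forecast of 3.5 kcal/mol for the gap by which the substituted carbon at acyl oxygen path would lie below the other, both barriers taken in electronic energy above the separated molecules at ωB97M-V/def2-TZVP//B3LYP-D3(BJ)/def2-SVP in the gas phase, came out 1.7 kcal/mol too small, which counts as a hit.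

Between the two paths, the barrier in electronic energy above the separated molecules at ωB97M-V/def2-TZVP//B3LYP-D3(BJ)/def2-SVP in the gas phase of the substituted carbon at acyl oxygen path lies 5.2 kcal/mol below that of the substituted carbon at ketene carbon path. The substituted carbon at acyl oxygen path is favoured over the substituted carbon at ketene carbon path, of the paths computed.

How far have the new bonds come at each saddle point? Bond orders are Wiberg bond orders in the IAO basis and charges are IAO charges, at B3LYP-D3(BJ)/def2-SVP. The optimised saddle point with C3 facing O5 shows 2.31 Å for O5-C3 and 2.02 Å for C8-C6 at the transition state of the substituted carbon at acyl oxygen path. C8-C6 is further along than O5-C3 at the transition state of the substituted carbon at acyl oxygen path. The saddle point of the rival path shows 2.19 Å for O5-C6 and 2.16 Å for C8-C3 at the transition state of the substituted carbon at ketene carbon path. The transition state is early in both paths.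

The charges come next, beginning with the two atoms of the four-atom chain that take the new bonds. At the oxygen terminus, the charge on O5 at the transition state of the substituted carbon at acyl oxygen path, -0.47 e, is more negative than that at the transition state of the substituted carbon at ketene carbon path, -0.43 e. At the ketene terminus, the charge on C8 at the transition state of the substituted carbon at ketene carbon path, 0.43 e, and that at the transition state of the substituted carbon at acyl oxygen path, 0.43 e, are about the same. The two alkyne carbons carry charges as well. The computed structure on the first path has 0.15 e on C3 at the transition state of the substituted carbon at acyl oxygen path and -0.27 e on C6. The computed structure on the second path has -0.07 e on C6 at the transition state of the substituted carbon at ketene carbon path and -0.08 e on C3.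

Beyond the saddle points lie the two ring products, and the reaction energy in electronic energy between the separate, relaxed molecules of the two sides at ωB97M-V/def2-TZVP//B3LYP-D3(BJ)/def2-SVP in the gas phase on the substituted carbon at ketene carbon path, -53.5 kcal/mol, is higher than that on the substituted carbon at acyl oxygen path, -55.4 kcal/mol. Alongside the barriers above stands a second pair of barriers, and the barrier in electronic energy above the separated molecules at B3LYP-D3(BJ)/def2-SVP in the gas phase on the substituted carbon at acyl oxygen path, 14.4 kcal/mol, is lower than that on the substituted carbon at ketene carbon path, 18.9 kcal/mol.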